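In `C1CC1[NH2+:5][BH3-:4].CC(C)[N:1]=[CH2:2]>>C1CC1[NH:5][BH2:4].CC(C)[NH:1][CH3:2]`, a cyclopropyl group sits on N5 and an isopropyl group sits on N1. The step drawn here, read from left to right, is a transfer of two hydrogens from an amine borane to an imine. The amine borane `[BH3-:4][NH2+:5]C1CC1` is drawn with a formal positive charge on N5 and a formal negative charge on B4. Besides the ring carbon and B4, N5 bears two hydrogens, one of which is H5, and B4 bears three hydrogens, one of which is H4. The imine `[CH2:2]=[N:1]C(C)C` has its double bond between N1 and C2, and C2 is a methylene end. Two bonds break, H5-N5 and B4-H4, and C2-N1 drops to a single bond. Two bonds form, H5-N1 and H4-C2. In the product `[CH3:2][NH:1]C(C)C`, N1 now bears the former H5 and C2 is a methyl carbon holding the former H4. In the product `[BH2:4][NH:5]C1CC1`, drawn with no formal charges, N5 bears one hydrogen and B4 bears two. Both barriers start from the separated molecules; B3LYP-D3(BJ)/def2-SVP, gas phase, is the level of geometries, harmonic frequencies and energies alike; in this class two molecules meet at the saddle point. No vibration is ever at rest; what all of them keep at absolute zero is the zero-point energy, and its change enters the barrier. The correction of -1.8 kcal/mol carries this step's electronic barrier, 4.7 kcal/mol, to the barrier with zero-point energy, 2.9 kcal/mol. Counted over 113 of the class's steps, the correction has a median of -1.4 kcal/mol; the middle four fifths reach from -1.9 kcal/mol to -0.8 kcal/mol; the step told here lies inside that range. The class's lesson for a further step: electronic barrier less 1.4 kcal/mol for the barrier with zero-point energy; a margin of 0.6 kcal/mol covered at least four in five counted steps. Tried on this step: 4.7 kcal/mol with 1.4 kcal/mol taken off comes to 3.3 kcal/mol; the calculation gives 2.9 kcal/mol: 0.4 kcal/mol off, inside the margin. B3LYP-D3(BJ)/def2-SVP puts this step's electronic barrier too low: on the same geometries ωB97M-V/def2-TZVP gives 13.1 kcal/mol.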